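`CN1[CH2:6][C:7](c2ccc([N+](=O)[O-])cc2)=[C:5](C)[CH2:8]1>>Cn1[cH:6][c:7](-c2ccc([N+](=O)[O-])cc2)[c:5](C)[cH:8]1.[H][H]`

`CN1[CH2:6][C:7](Cl)=[C:5](C)[CH2:8]1>>Cn1[cH:6][c:7](Cl)[c:5](C)[cH:8]1.[H][H]`

One class holds both reactions shown: taken from left to right as drawn, either one is a loss of dihydrogen from a five-membered ring (a 1,4-elimination across the ring).

The single change between the two structures is the group on C7: the 4-nitrophenyl member carries a 4-nitrophenyl group there, the chloro member a chlorine atom. Each left-hand side is one molecule, a five-membered ring of one nitrogen atom and the four carbons C8, C5, C7 and C6, with a double bond between C7 and C5. C8 and C6 are the two ring carbons bonded to nitrogen; H8 stands on C8 and H6 on C6. Each right-hand side is two molecules: dihydrogen and a pyrrole ring. In both reactions the H6-H8 bond forms, and H6-C6 and C8-H8 break. C6-C7 and C5-C8 gain double-bond character, and C7-C5 drops to a single bond. On both sides of each reaction the changed group stands on C7, the atom shared by C6-C7 and C7-C5. C7 is bonded directly to C6, the carbon of H6-C6, which places the group next to that breaking bond. C8, the carbon of C8-H8, lies two bonds from C7. In the 4-nitrophenyl member a carbon of the benzene ring is the atom bonded to C7, with the nitro group para to it; in the chloro member that atom is the chlorine.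

The reaction energies compared are electronic ones, for the gas phase; lower means more negative or less positive, and a lower member is named only where the two differ by more than 1.0 kcal/mol; right-hand side less left-hand side, taken between the separate, relaxed molecules of the two sides: that is either member's reaction energy; the four numbers rest on the structures optimised at B3LYP-D3(BJ)/def2-SVP.

Taken at M06-2X/def2-TZVP, the reaction energy is 5.0 kcal/mol in the 4-nitrophenyl member's case and 7.8 kcal/mol in the chloro member's; the difference comes to 2.8 kcal/mol, and the lower value belongs to the 4-nitrophenyl member.

At ωB97M-V/def2-TZVP the 4-nitrophenyl member shows a reaction energy of 7.2 kcal/mol, the chloro member one of 9.8 kcal/mol, so that the 4-nitrophenyl member lies 2.6 kcal/mol lower.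

The chloro member's reaction energy less the 4-nitrophenyl member's equals the energy of an exchange on paper, in which the chloro member's reaction runs forwards and the 4-nitrophenyl member's backwards.

The step from M06-2X/def2-TZVP to ωB97M-V/def2-TZVP changes the reaction energy of the 4-nitrophenyl member by +2.2 kcal/mol and that of the chloro member by +2.0 kcal/mol; the difference was +2.8 kcal/mol and becomes +2.6 kcal/mol: a change of 0.2 kcal/mol.

Within the class (213 counted pairs from 178 reactions), by size, reaction energies shift by 1.3 kcal/mol in the median and differences change by 0.1 kcal/mol; eight in ten differences change by no more than 0.2 kcal/mol; ranking is possible at M06-2X/def2-TZVP for 90 pairs: at ωB97M-V/def2-TZVP the ranking comes out the same in 87, opposite in none, too close to call in 3; that count includes this pair.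

If a further pair from the class is to be judged, the difference at ωB97M-V/def2-TZVP can be put equal to the one at M06-2X/def2-TZVP, a rule that is off by 0.2 kcal/mol or less eight times out of ten; in 87 of the 90 ranked pairs the lower member stays the same; the 0.1 kcal/mol of a difference compares with 1.3 kcal/mol for a reaction energy on its own: at least double; what is measured is the change of level, not the error of either level.

For this pair the rule is off by 0.2 kcal/mol, a miss within the 0.2 kcal/mol that covers eight pairs in ten; the ranking is the same both times: the 4-nitrophenyl member lies lower at M06-2X/def2-TZVP and at ωB97M-V/def2-TZVP.

How often such an estimate holds was counted on some computed cases of the class; for further cases it may hold less often.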